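`Br[c:9]1[cH:3][cH:2]o[cH:6]1.N#C/[CH:1]=[CH:7]/C(F)(F)F`

A ring of six atoms, C1, C7, C2, C3, C9 and C6, carries the bond changes in `Br[c:9]1[cH:3][cH:2]o[cH:6]1.N#C/[CH:1]=[CH:7]/C(F)(F)F>>N#C[C@H:1]1[C@@H:6]2O[C@@H:2]([CH:3]=[C:9]2Br)[C@@H:7]1C(F)(F)F`. As drawn, from left to right, this step is a Diels-Alder reaction. The first partner, `Br[c:9]1[cH:3][cH:2]o[cH:6]1`, is a five-membered ring of four carbons and one oxygen; the oxygen links C2 and C6, and bromine stands on C9. In the second partner, `N#C/[CH:1]=[CH:7]/C(F)(F)F`, a double bond joins C1 and C7, with the cyano group on C1 and the trifluoromethyl group on C7. Two bonds form, C2-C7 and C6-C1. C3-C9 rises to a double bond, and C2-C3, C9-C6 and C7-C1 each drop to a single bond. The oxygen stays bonded to C2 and C6 and becomes a bridge in the product. The transition state is endo, with the cyano group as the reference group. How high does this saddle point lie, and how many correct figures can that height take? Barriers are counted from the separated molecules; unless something else is named they are given in electronic energy, in the gas phase, at ωB97M-V/def2-TZVP//B3LYP-D3(BJ)/def2-SVP. For this saddle point the calculation arrives at a barrier in electronic energy above the separated molecules at ωB97M-V/def2-TZVP//B3LYP-D3(BJ)/def2-SVP in the gas phase that comes to 16.1 kcal/mol. What becomes of that height as the bare electronic energy gives way to the other kinds of energy? Zero-point energy enters next, with a barrier in electronic energy with zero-point energy above the separated molecules at ωB97M-V/def2-TZVP//B3LYP-D3(BJ)/def2-SVP in the gas phase that comes to 17.3 kcal/mol. Enthalpy is the following kind, and here the saddle point has a barrier in enthalpy above the separated molecules at ωB97M-V/def2-TZVP//B3LYP-D3(BJ)/def2-SVP in the gas phase that comes to 16.7 kcal/mol. The free energy of activation is the Gibbs energy difference between the transition state and the reactants in their standard state, thermal motion included. In the harmonic treatment the same saddle point carries a barrier in free energy (harmonic, 1 atm) above the separated molecules at ωB97M-V/def2-TZVP//B3LYP-D3(BJ)/def2-SVP in the gas phase that comes to 31.0 kcal/mol. Handling the low modes after Grimme gives a barrier in free energy (low modes after Grimme, 1 atm) above the separated molecules at ωB97M-V/def2-TZVP//B3LYP-D3(BJ)/def2-SVP in the gas phase that comes to 31.8 kcal/mol. The standard state is the remaining choice. For the harmonic treatment the new state brings a barrier in free energy (harmonic, 1 M) above the separated molecules at ωB97M-V/def2-TZVP//B3LYP-D3(BJ)/def2-SVP in the gas phase that comes to 29.1 kcal/mol. For the Grimme treatment it brings a barrier in free energy (low modes after Grimme, 1 M) above the separated molecules at ωB97M-V/def2-TZVP//B3LYP-D3(BJ)/def2-SVP in the gas phase that comes to 29.9 kcal/mol. From where is the height counted? The separated molecules are one zero. The other is the complex of the two partners, the minimum at the reactant end of the path. Counted from that complex, the step has a barrier in electronic energy above the complex of the two partners at ωB97M-V/def2-TZVP//B3LYP-D3(BJ)/def2-SVP in the gas phase that comes to 21.3 kcal/mol. The free energy from the same zero appears as a barrier in free energy (harmonic, 1 atm) above the complex of the two partners at ωB97M-V/def2-TZVP//B3LYP-D3(BJ)/def2-SVP in the gas phase that comes to 25.2 kcal/mol. Counted from the complex of the two partners the barrier in electronic energy at B3LYP-D3(BJ)/def2-SVP in the gas phase is 7.2 kcal/mol higher than counted from the separated molecules. The depth of the complex is no sharp number here: in a double-zeta basis close partners borrow each other's basis functions, and that lowers both the complex and the transition state by a few kcal/mol against the separated molecules. Where does the step lead? It closes on `N#C[C@@H]1[C@@H](C(F)(F)F)[C@@H]2C=C(Br)[C@H]1O2`. The step has a reaction energy of -7.5 kcal/mol in electronic energy between the minima at the two ends of the path at B3LYP-D3(BJ)/def2-SVP in the gas phase. The calculation returns a reaction energy of -13.8 kcal/mol in electronic energy between the minima at the two ends of the path at ωB97M-V/def2-TZVP//B3LYP-D3(BJ)/def2-SVP in the gas phase.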